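The question is what each level of theory makes of the barrier of the step `C[C:5]1=[CH:4]CC[CH:7]=[CH:9]1.FC(F)[CH:6]=[O:3]>>C[C:5]1=[CH:9][C@@H:7]2CC[C@H:4]1[O:3][C@@H:6]2C(F)F` on one set of optimised structures.

The ring of atoms in which the bonds change runs from C4 through C5, C9, C7, C6 and O3 back to C4. At the saddle point these six reacting atoms form that ring, and the transition state is endo, with the difluoromethyl group as the reference group. From the drawn structures, the new bond C7-C6 joins the carbonyl carbon to one end of the diene, and the new bond C4-O3 joins the oxygen to the other end. C6-O3, C7-C9 and C5-C4 each drop to a single bond, and C9-C5 rises to a double bond. As drawn, from left to right, this step is a hetero-Diels-Alder reaction of a diene with a heterodienophile.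

The saddle point and the minima on both sides were optimised at B3LYP-D3(BJ)/def2-SVP, the geometry's own level, and every other level is a single point on those structures. Energies are given in electronic energy at B3LYP-D3(BJ)/def2-SVP in the gas phase and a barrier is counted from the separated molecules, unless something else is named. What does each of the other levels do to the barrier? How high is the barrier at each level? What reaction energy goes with each?

Begin with the two levels that keep the geometry's functional and change its basis set. On the first of them, set against B3LYP-D3(BJ)/def2-SVP, B3LYP-D3(BJ)/6-31G(d)//B3LYP-D3(BJ)/def2-SVP moves the barrier, counted from the separated molecules, by 0.6 kcal/mol: the two values count as about the same; both barriers are in electronic energy in the gas phase. On the second, set against B3LYP-D3(BJ)/def2-SVP, B3LYP-D3(BJ)/def2-TZVP//B3LYP-D3(BJ)/def2-SVP raises the barrier, counted from the separated molecules, by 4.6 kcal/mol; both barriers are in electronic energy in the gas phase. A change of functional comes next, again on two basis sets. With the first of these, set against B3LYP-D3(BJ)/def2-SVP, M06-2X/6-31G(d)//B3LYP-D3(BJ)/def2-SVP raises the barrier, counted from the separated molecules, by 2.4 kcal/mol; both barriers are in electronic energy in the gas phase. With the second, set against B3LYP-D3(BJ)/def2-SVP, M06-2X/def2-TZVP//B3LYP-D3(BJ)/def2-SVP raises the barrier, counted from the separated molecules, by 6.4 kcal/mol; both barriers are in electronic energy in the gas phase. The last level keeps the geometry's basis set and changes its functional: set against B3LYP-D3(BJ)/def2-SVP, PBE0-D3(BJ)/def2-SVP//B3LYP-D3(BJ)/def2-SVP lowers the barrier, counted from the separated molecules, by 1.8 kcal/mol; both barriers are in electronic energy in the gas phase.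

Now for the barriers themselves, in the same order of levels and headed by the geometry's own level. In the calculation, one set of structures, the saddle point and the minima on both sides as optimised at B3LYP-D3(BJ)/def2-SVP, gives a barrier in electronic energy above the separated molecules in the gas phase of 11.1 kcal/mol at B3LYP-D3(BJ)/def2-SVP, 10.5 kcal/mol at B3LYP-D3(BJ)/6-31G(d), 15.7 kcal/mol at B3LYP-D3(BJ)/def2-TZVP, 13.5 kcal/mol at M06-2X/6-31G(d), 17.5 kcal/mol at M06-2X/def2-TZVP and 9.3 kcal/mol at PBE0-D3(BJ)/def2-SVP.

The reaction energies come from the same structures and take the levels in the same order. The geometry's own level has a reaction energy of -28.2 kcal/mol at B3LYP-D3(BJ)/def2-SVP in the gas phase, in electronic energy, between the separate, relaxed molecules of the two sides. The first change of basis set brings a reaction energy of -28.2 kcal/mol at B3LYP-D3(BJ)/6-31G(d)//B3LYP-D3(BJ)/def2-SVP in the gas phase, in electronic energy, between the separate, relaxed molecules of the two sides. The second brings a reaction energy of -20.4 kcal/mol at B3LYP-D3(BJ)/def2-TZVP//B3LYP-D3(BJ)/def2-SVP in the gas phase, in electronic energy, between the separate, relaxed molecules of the two sides. The next functional starts with a reaction energy of -34.8 kcal/mol at M06-2X/6-31G(d)//B3LYP-D3(BJ)/def2-SVP in the gas phase, in electronic energy, between the separate, relaxed molecules of the two sides. On its second basis set stands a reaction energy of -28.5 kcal/mol at M06-2X/def2-TZVP//B3LYP-D3(BJ)/def2-SVP in the gas phase, in electronic energy, between the separate, relaxed molecules of the two sides. The last level comes with a reaction energy of -36.9 kcal/mol at PBE0-D3(BJ)/def2-SVP//B3LYP-D3(BJ)/def2-SVP in the gas phase, in electronic energy, between the separate, relaxed molecules of the two sides.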